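The starting molecule `CS[C:5]([O:6][CH2:8][CH2:4]C)=[S:2]` carries a propyl chain on oxygen O6. O6 is bonded to C5, and C5 also bears the doubly bonded sulfur S2 and a methylthio group. Along the chain, O6 is joined to the methylene carbon C8, C8 to C4, and C4 holds a methyl group and the hydrogen H4.

What has to change to reach the products `C[CH:4]=[CH2:8]` and `CS[C:5](=[O:6])[SH:2]`? The bond H4-S2 forms. The bond H4-C4 breaks, and the bond C8-O6 breaks. In the drawn structures C4-C8 rises to a double bond, O6-C5 rises to a double bond, and C5-S2 drops to a single bond. So the chain leaves as an alkene, and the hydrogen ends on sulfur.

How are the reacting atoms arranged at the saddle point? The atoms S2, C5, O6, C8, C4 and H4 form a ring of six atoms there.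

At which level was this saddle point located, and how are the energies counted? For everything that comes next, the level is B3LYP-D3(BJ)/def2-SVP in the gas phase and the energies are given in electronic energy, unless something else is named; a barrier is counted from the reactant at its lowest located minimum. The other levels are single points on the geometries of the saddle point and of the minima on both sides.

How high is the climb at the level of the geometries? The calculation gives a 39.6 kcal/mol barrier in electronic energy above the reactant at its lowest located minimum at B3LYP-D3(BJ)/def2-SVP in the gas phase.

What do the other functionals and basis sets give for the same step? For the first of them the calculation gives a 47.2 kcal/mol barrier in electronic energy above the reactant at its lowest located minimum at M06-2X/def2-TZVP//B3LYP-D3(BJ)/def2-SVP in the gas phase. The next functional comes with two basis sets, and with the first of these the result is a 42.0 kcal/mol barrier in electronic energy above the reactant at its lowest located minimum at PBE0-D3(BJ)/def2-SVP//B3LYP-D3(BJ)/def2-SVP in the gas phase. With the second basis set the calculation gives a 40.8 kcal/mol barrier in electronic energy above the reactant at its lowest located minimum at PBE0-D3(BJ)/def2-TZVP//B3LYP-D3(BJ)/def2-SVP in the gas phase. The third functional also comes with both basis sets, and here the calculation gives a 46.8 kcal/mol barrier in electronic energy above the reactant at its lowest located minimum at ωB97M-V/def2-SVP//B3LYP-D3(BJ)/def2-SVP in the gas phase. Its second basis set leads to a 45.2 kcal/mol barrier in electronic energy above the reactant at its lowest located minimum at ωB97M-V/def2-TZVP//B3LYP-D3(BJ)/def2-SVP in the gas phase.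

Where do the products lie against the reactant? At the level of the geometries the calculation gives a reaction energy of 14.4 kcal/mol in electronic energy between the separate, relaxed molecules of the two sides at B3LYP-D3(BJ)/def2-SVP in the gas phase. The first of the other functionals yields a reaction energy of 13.4 kcal/mol in electronic energy between the separate, relaxed molecules of the two sides at M06-2X/def2-TZVP//B3LYP-D3(BJ)/def2-SVP in the gas phase. The second functional yields a reaction energy of 18.4 kcal/mol in electronic energy between the separate, relaxed molecules of the two sides at PBE0-D3(BJ)/def2-SVP//B3LYP-D3(BJ)/def2-SVP in the gas phase, and then a reaction energy of 14.0 kcal/mol in electronic energy between the separate, relaxed molecules of the two sides at PBE0-D3(BJ)/def2-TZVP//B3LYP-D3(BJ)/def2-SVP in the gas phase. The third yields a reaction energy of 16.8 kcal/mol in electronic energy between the separate, relaxed molecules of the two sides at ωB97M-V/def2-SVP//B3LYP-D3(BJ)/def2-SVP in the gas phase, and then a reaction energy of 11.8 kcal/mol in electronic energy between the separate, relaxed molecules of the two sides at ωB97M-V/def2-TZVP//B3LYP-D3(BJ)/def2-SVP in the gas phase.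

How much does the barrier move against the level of the geometries? According to the calculation, going from B3LYP-D3(BJ)/def2-SVP to M06-2X/def2-TZVP//B3LYP-D3(BJ)/def2-SVP, in electronic energy in the gas phase, raises the barrier, counted from the reactant at its lowest located minimum, by 7.6 kcal/mol. For the second functional, going from B3LYP-D3(BJ)/def2-SVP to PBE0-D3(BJ)/def2-SVP//B3LYP-D3(BJ)/def2-SVP, in electronic energy in the gas phase, raises the barrier, counted from the reactant at its lowest located minimum, by 2.4 kcal/mol. With its other basis set, going from B3LYP-D3(BJ)/def2-SVP to PBE0-D3(BJ)/def2-TZVP//B3LYP-D3(BJ)/def2-SVP, in electronic energy in the gas phase, raises the barrier, counted from the reactant at its lowest located minimum, by 1.3 kcal/mol. For the third functional, going from B3LYP-D3(BJ)/def2-SVP to ωB97M-V/def2-SVP//B3LYP-D3(BJ)/def2-SVP, in electronic energy in the gas phase, raises the barrier, counted from the reactant at its lowest located minimum, by 7.2 kcal/mol. With its other basis set, going from B3LYP-D3(BJ)/def2-SVP to ωB97M-V/def2-TZVP//B3LYP-D3(BJ)/def2-SVP, in electronic energy in the gas phase, raises the barrier, counted from the reactant at its lowest located minimum, by 5.6 kcal/mol.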